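`FC(F)(F)c1cccc(-[c:6]2[n:8][n:9][cH:7][n:11][n:5]2)c1.CO[C:1]#[CH:2]`

The bonds to be made are C6-C1 and C7-C2, and none is to be broken, in the reaction `FC(F)(F)c1cccc(-[c:6]2[n:8][n:9][cH:7][n:11][n:5]2)c1.CO[C:1]#[CH:2]>>CO[C:1]1=[CH:2][C@H:7]2[N:9]=[N:8][C@:6]1(c1cccc(C(F)(F)F)c1)[N:5]=[N:11]2`. The step drawn here, read from left to right, is a Diels-Alder reaction of an azine with an alkyne. The azine is a six-membered ring of two carbons and four nitrogens, running C6, N8, N9, C7, N11, N5 and back to C6. C6 and C7 lie opposite each other in that ring, with the nitrogen pair N8 and N9 on one side and the pair N5 and N11 on the other. C6 bears a benzene ring, and that benzene ring carries a trifluoromethyl group in the meta position. C7 bears a hydrogen. The alkyne is methoxyacetylene, with a triple bond between C1 and C2: C1 bears the methoxy group through its oxygen, and C2 bears a hydrogen. The aryl-bearing carbon of the azine pairs with the methoxy-bearing carbon of the alkyne at C6-C1, and the two hydrogen-bearing carbons pair at C7-C2. C1-C2 drops to a double bond. C6-N5, C6-N8, N11-C7 and N9-C7 each drop to a single bond, and N5-N11 and N8-N9 each rise to a double bond. The product is bicyclic: C6 and C7 are its bridgeheads, linked by three two-atom bridges, N8-N9, N5-N11 and C1-C2. C6 now bears the aryl ring, C1, N5 and N8, and C7 bears its hydrogen, C2, N9 and N11. The two barriers told here count from the separated molecules; in this class two molecules meet at the saddle point; all at B3LYP-D3(BJ)/def2-SVP, geometries and harmonic frequencies too, as ideal gases at 298.15 K and 1 atm each. Zero-point energy, thermal enthalpy and entropy all change on the way up; the first two changes, and minus the temperature times the third, make the electronic barrier a free energy of activation. In free energy the barrier of this step reads 23.5 kcal/mol, in electronic energy 9.3 kcal/mol: they differ by the correction, +14.2 kcal/mol. +13.8 kcal/mol is the entropy term by itself: where two molecules moved and turned freely, one unit does so at the saddle point, and the rest has become vibration. 182 steps of the class are counted: their median correction is +14.5 kcal/mol, and four of five run from +12.5 kcal/mol to +16.4 kcal/mol; this step's correction lies inside that range. Adding 14.5 kcal/mol to the electronic barrier of each of these steps gave the one in free energy to within 2.0 kcal/mol in at least four cases in five: the margin to keep. For this step the sum is 23.8 kcal/mol, the computed barrier 23.5 kcal/mol: a gap of 0.3 kcal/mol, inside the margin.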